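In `C=CC[N+:1](=[CH2:3])[O-:4].COC(OC)[CH:2]=[CH2:9]>>C=CC[N:1]1[CH2:3][CH2:9][C@@H:2](C(OC)OC)[O:4]1`, N1 carries an allyl group beside its two reacting neighbours, the methylene carbon C3 and the oxygen O4; N1 bears the formal positive charge and O4 the negative one. On the other partner, C2 holds the dimethoxymethyl group and C9 is a bare methylene end. The step drawn here, read from left to right, is a 1,3-dipolar cycloaddition of a nitrone to an alkene. As drawn, C3-C9 and O4-C2 are the new bonds, while C3-N1 and C9-C2 each drop to a single bond, so a ring of five atoms closes in the product.

From these structures the forecaster reasoned that the dimethoxymethyl group would neither strongly withdraw electrons nor donate them by conjugation. The forecaster judged that the alkene would be essentially unactivated, with little electronic acceleration to be had. The forecaster concluded that the intrinsic barrier of the step should set its height. One would also expect a strongly exothermic step, since pi bonds would be traded for sigma bonds. The forecaster assumed that the nitrone would lose some delocalization on the way.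

For the energies that follow, energies are given in electronic energy at ωB97M-V/def2-TZVP//B3LYP-D3(BJ)/def2-SVP in the gas phase and a barrier is counted from the separated molecules, unless something else is named. The calculation gives the step a 9.8 kcal/mol barrier above the separated molecules, in electronic energy at ωB97M-V/def2-TZVP//B3LYP-D3(BJ)/def2-SVP in the gas phase. The blind forecast of 16.0 kcal/mol for the barrier in electronic energy above the separated molecules at ωB97M-V/def2-TZVP//B3LYP-D3(BJ)/def2-SVP in the gas phase was 6.2 kcal/mol too high.

The kind of energy comes next, with the separated molecules kept as the zero. The first term to enter yields an 11.5 kcal/mol barrier above the separated molecules, in electronic energy with zero-point energy at ωB97M-V/def2-TZVP//B3LYP-D3(BJ)/def2-SVP in the gas phase. Next comes a 10.8 kcal/mol barrier above the separated molecules, in enthalpy at ωB97M-V/def2-TZVP//B3LYP-D3(BJ)/def2-SVP in the gas phase. The free energy opens with a 24.6 kcal/mol barrier above the separated molecules, in free energy (harmonic, 1 atm) at ωB97M-V/def2-TZVP//B3LYP-D3(BJ)/def2-SVP in the gas phase. A different treatment of the low modes brings a 25.4 kcal/mol barrier above the separated molecules, in free energy (low modes after Grimme, 1 atm) at ωB97M-V/def2-TZVP//B3LYP-D3(BJ)/def2-SVP in the gas phase. The standard state of a free energy names the reference condition of each species: a pressure for a gas, a molar concentration for a dissolved species. On the molar scale, the harmonic treatment yields a 22.7 kcal/mol barrier above the separated molecules, in free energy (harmonic, 1 M) at ωB97M-V/def2-TZVP//B3LYP-D3(BJ)/def2-SVP in the gas phase. The low-mode treatment on the same scale comes to a 23.5 kcal/mol barrier above the separated molecules, in free energy (low modes after Grimme, 1 M) at ωB97M-V/def2-TZVP//B3LYP-D3(BJ)/def2-SVP in the gas phase.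

The count can also start from the complex that the two partners form at the reactant end of the path. From that minimum, the calculation finds a 15.8 kcal/mol barrier above the complex of the two partners, in electronic energy at ωB97M-V/def2-TZVP//B3LYP-D3(BJ)/def2-SVP in the gas phase. In free energy the same zero carries a 19.2 kcal/mol barrier above the complex of the two partners, in free energy (harmonic, 1 M) at ωB97M-V/def2-TZVP//B3LYP-D3(BJ)/def2-SVP in the gas phase. The two zeros can now be set against each other. Counted from the complex of the two partners the barrier in electronic energy at B3LYP-D3(BJ)/def2-SVP in the gas phase is 8.8 kcal/mol higher than counted from the separated molecules. The depth of the complex is no sharp number here: in a double-zeta basis close partners borrow each other's basis functions, and that lowers both the complex and the transition state by a few kcal/mol against the separated molecules.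

The path ends at `C=CCN1CC[C@@H](C(OC)OC)O1`. The step closes with a reaction energy of -30.9 kcal/mol between the minima at the two ends of the path, in electronic energy at ωB97M-V/def2-TZVP//B3LYP-D3(BJ)/def2-SVP in the gas phase. The geometry level has a reaction energy of -25.9 kcal/mol between the minima at the two ends of the path, in electronic energy at B3LYP-D3(BJ)/def2-SVP in the gas phase. The step also carries a reaction energy of -38.5 kcal/mol between the separate, relaxed molecules of the two sides, in electronic energy at ωB97M-V/def2-TZVP//B3LYP-D3(BJ)/def2-SVP in the gas phase. On the reaction energy, the blind forecast of -33.0 kcal/mol for the reaction energy in electronic energy between the separate, relaxed molecules of the two sides at ωB97M-V/def2-TZVP//B3LYP-D3(BJ)/def2-SVP in the gas phase was 5.5 kcal/mol too high.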